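In `CC[C:6]([CH:9]=[CH2:7])=[CH2:8].N#C[C:5]#[CH:4]>>CC[C:6]1=[CH:9][CH2:7][CH:4]=[C:5](C#N)[CH2:8]1`, the ethyl group sits on C6, next to the methylene end C8, and the cyano group sits on C5, next to C4, which carries one hydrogen. C7 is the other methylene end, joined through C9 to C6. The step drawn here, read from left to right, is a Diels-Alder reaction with an alkyne as the dienophile.

Two bonds form, C7-C4 and C8-C5. The product holds a six-membered ring. In the product C9-C6 rises to a double bond, C7-C9 and C6-C8 drop to single bonds, and C4-C5 is a double bond where the reactant has a triple one.

From the structures one would expect the cyano group to make the alkyne a reasonably activated dienophile. The forecaster reasoned that the ethyl group would add slightly to the nucleophilicity of the diene. It expected the alkyne to react somewhat less readily than a comparable alkene, and it thought that reaching the s-cis conformation would cost a little. The forecaster reasoned that forming a cyclohexadiene from an alkyne would release a bit more energy than forming a cyclohexene from an alkene.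

The setting, unless another is named: electronic energy, ωB97M-V/def2-TZVP//B3LYP-D3(BJ)/def2-SVP, the gas phase, with a barrier measured from the separated molecules. For the saddle point the calculation finds a 19.0 kcal/mol barrier in electronic energy above the separated molecules at ωB97M-V/def2-TZVP//B3LYP-D3(BJ)/def2-SVP in the gas phase. As for the height of this climb, the blind forecast of 21.0 kcal/mol for the barrier in electronic energy above the separated molecules at ωB97M-V/def2-TZVP//B3LYP-D3(BJ)/def2-SVP in the gas phase came out 2.0 kcal/mol too high, which counts as a hit.

Zero-point energy comes next, with a 19.8 kcal/mol barrier in electronic energy with zero-point energy above the separated molecules at ωB97M-V/def2-TZVP//B3LYP-D3(BJ)/def2-SVP in the gas phase. The enthalpy of activation is the heat content of the saddle point minus that of the separated molecules, with the vibrational, rotational and translational terms included beside the electronic energy. For this kind of energy the computed value is a 19.2 kcal/mol barrier in enthalpy above the separated molecules at ωB97M-V/def2-TZVP//B3LYP-D3(BJ)/def2-SVP in the gas phase. Free energy is the next kind, and here the saddle point stands at a 30.5 kcal/mol barrier in free energy (harmonic, 1 atm) above the separated molecules at ωB97M-V/def2-TZVP//B3LYP-D3(BJ)/def2-SVP in the gas phase. Going from electronic energy to free energy (harmonic, 1 atm) at B3LYP-D3(BJ)/def2-SVP in the gas phase raises the barrier, counted from the separated molecules, by 11.5 kcal/mol. Treating the low modes after Grimme yields a 31.2 kcal/mol barrier in free energy (low modes after Grimme, 1 atm) above the separated molecules at ωB97M-V/def2-TZVP//B3LYP-D3(BJ)/def2-SVP in the gas phase. The change of standard state brings a 28.6 kcal/mol barrier in free energy (harmonic, 1 M) above the separated molecules at ωB97M-V/def2-TZVP//B3LYP-D3(BJ)/def2-SVP in the gas phase. With the Grimme treatment, that standard state brings a 29.3 kcal/mol barrier in free energy (low modes after Grimme, 1 M) above the separated molecules at ωB97M-V/def2-TZVP//B3LYP-D3(BJ)/def2-SVP in the gas phase.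

The step ends with a reaction energy of -67.6 kcal/mol in electronic energy between the minima at the two ends of the path at B3LYP-D3(BJ)/def2-SVP in the gas phase. The calculation also finds a reaction energy of -68.1 kcal/mol in electronic energy between the minima at the two ends of the path at ωB97M-V/def2-TZVP//B3LYP-D3(BJ)/def2-SVP in the gas phase. Next comes a reaction energy of -69.2 kcal/mol in electronic energy between the separate, relaxed molecules of the two sides at ωB97M-V/def2-TZVP//B3LYP-D3(BJ)/def2-SVP in the gas phase. The blind forecast of -56.0 kcal/mol for the reaction energy in electronic energy between the separate, relaxed molecules of the two sides at ωB97M-V/def2-TZVP//B3LYP-D3(BJ)/def2-SVP in the gas phase came out 13.2 kcal/mol too high.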